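Groups on the reacting atoms, straight off the drawing: `C[Si](C)(C)O[CH2:2][CH2:6][Se@@:4](C)=[O:7]>>C[Se:4][OH:7].C[Si](C)(C)O[CH:2]=[CH2:6]`. The step drawn here, read from left to right, is a selenoxide syn elimination.

The reactant, `C[Se@@:4](=[O:7])[CH2:6][CH2:2]O[Si](C)(C)C`, is one neutral molecule built on a two-carbon chain with a heteroatom group at each end. Se4 sits on C6 and carries a methyl group and the oxygen O7, drawn with a double bond to selenium. Its three groups are methyl, O7 and C6, and the drawing marks Se4 as a stereocentre. C6 is a methylene carbon: two hydrogens, Se4 and C2. Next door, C2 bears the oxygen of the trimethylsilyl ether, one unnamed hydrogen and the named hydrogen H2. The silicon stands two bonds from C2 and holds three methyl groups besides that oxygen.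

Now trace the connections: H2 is on C2, C2 on C6, C6 on Se4, Se4 on O7. That string holds every labelled atom, with H2 at one end and O7 at the other. Two bonds break, H2-C2 and C6-Se4. One bond forms, H2-O7. C2-C6 rises to a double bond, and Se4-O7 drops to a single bond. Nothing is drawn as changing at the silicon, at the silyl ether oxygen or at the methyl group on selenium.

One molecule gives two. In `C[Se:4][OH:7]`, O7 now bears the former H2, and Se4 holds just its methyl group and O7. The other product, `[CH2:6]=[CH:2]O[Si](C)(C)C`, is a trimethylsilyl vinyl ether whose new double bond joins C2, still bearing the ether oxygen and one hydrogen, to C6, now a terminal methylene.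

Gas phase, electronic energies, barriers from the reactant at its lowest located minimum; the geometries come from B3LYP-D3(BJ)/def2-SVP. This step's barrier is 22.0 kcal/mol at B3LYP-D3(BJ)/def2-SVP and 24.3 kcal/mol at B3LYP-D3(BJ)/def2-TZVP: it moves by +2.3 kcal/mol. The 57 steps of its class computed alike show +2.6 kcal/mol in the median for that change, eight of ten between +1.7 kcal/mol and +3.2 kcal/mol: this step lies inside that span. In eight of ten or more of these steps the class's median, added to the barrier at B3LYP-D3(BJ)/def2-SVP, gave the barrier at B3LYP-D3(BJ)/def2-TZVP to within 0.9 kcal/mol: on a next step of the class computed alike allow for that much. This step's own sum, 24.6 kcal/mol, misses its barrier at B3LYP-D3(BJ)/def2-TZVP by 0.3 kcal/mol: within the allowance; without the median added the miss is 2.3 kcal/mol; this step is one of the 57 steps counted.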